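For the step `COC[C:8](=[O:3])/[CH:1]=[CH:6]\[O:7][SiH:9](C)C>>COC/[C:8]([O:3][SiH:9](C)C)=[CH:1]/[CH:6]=[O:7]`, how high is the barrier, and how far does the number differ from one level of theory to another?

The bond O3-Si9 has to form and the bond O7-Si9 has to break. In the reactant the silicon sits on O7, the oxygen on C6, and O3 is the carbonyl oxygen on C8. In the product the silicon stands on O3, and O7 is the carbonyl oxygen on C6. Along the chain between the two oxygens, O3-C8 drops to a single bond, C8-C1 rises to a double bond, C1-C6 drops to a single bond and C6-O7 rises to a double bond. The step drawn here, read from left to right, is a 1,5-shift of a silyl group between the two oxygens of a silyl enol ether of a 1,3-dicarbonyl compound.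

The saddle point and the minima on both sides were optimised at B3LYP-D3(BJ)/def2-SVP, and every other level below is a single point on those geometries. Two questions are open: how high does the saddle point stand above the reactant, and where does the product lie against the reactant? What follows is electronic energy at B3LYP-D3(BJ)/def2-SVP in the gas phase wherever nothing else is named, with each barrier counted from the reactant at its lowest located minimum. For the silyl group's passage from one oxygen to the other, the calculation arrives at a barrier above the reactant at its lowest located minimum, in electronic energy at B3LYP-D3(BJ)/def2-SVP in the gas phase that comes to 8.2 kcal/mol. The path ends with a reaction energy of 0.1 kcal/mol between the reactant and the product, each at its lowest located minimum, in electronic energy at B3LYP-D3(BJ)/def2-SVP in the gas phase.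

What happens when only the basis set is exchanged? The step now has a barrier above the reactant at its lowest located minimum, in electronic energy at B3LYP-D3(BJ)/6-31G(d)//B3LYP-D3(BJ)/def2-SVP in the gas phase that comes to 7.4 kcal/mol. Beside it stands a reaction energy of -0.1 kcal/mol between the reactant and the product, each at its lowest located minimum, in electronic energy at B3LYP-D3(BJ)/6-31G(d)//B3LYP-D3(BJ)/def2-SVP in the gas phase. Set against B3LYP-D3(BJ)/def2-SVP, B3LYP-D3(BJ)/6-31G(d)//B3LYP-D3(BJ)/def2-SVP moves the barrier, counted from the reactant at its lowest located minimum, by 0.8 kcal/mol, which counts as about the same, both in electronic energy in the gas phase.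

The remaining three levels exchange functional and basis set at once, and the next two of them share one basis set. The calculation assigns the step a barrier above the reactant at its lowest located minimum, in electronic energy at PBE0-D3(BJ)/def2-TZVP//B3LYP-D3(BJ)/def2-SVP in the gas phase that comes to 7.5 kcal/mol. The two minima are then separated by a reaction energy of 0.6 kcal/mol between the reactant and the product, each at its lowest located minimum, in electronic energy at PBE0-D3(BJ)/def2-TZVP//B3LYP-D3(BJ)/def2-SVP in the gas phase. Set against B3LYP-D3(BJ)/def2-SVP, PBE0-D3(BJ)/def2-TZVP//B3LYP-D3(BJ)/def2-SVP moves the barrier, counted from the reactant at its lowest located minimum, by 0.7 kcal/mol, which counts as about the same, both in electronic energy in the gas phase.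

What does the partner on that basis set give? For the same saddle point there is a barrier above the reactant at its lowest located minimum, in electronic energy at ωB97X-D/def2-TZVP//B3LYP-D3(BJ)/def2-SVP in the gas phase that comes to 9.7 kcal/mol. With it comes a reaction energy of 0.8 kcal/mol between the reactant and the product, each at its lowest located minimum, in electronic energy at ωB97X-D/def2-TZVP//B3LYP-D3(BJ)/def2-SVP in the gas phase. Set against B3LYP-D3(BJ)/def2-SVP, ωB97X-D/def2-TZVP//B3LYP-D3(BJ)/def2-SVP raises the barrier, counted from the reactant at its lowest located minimum, by 1.5 kcal/mol, both in electronic energy in the gas phase.

One level remains, with a basis set of its own. Here the step has a barrier above the reactant at its lowest located minimum, in electronic energy at M06-2X/6-311+G(d,p)//B3LYP-D3(BJ)/def2-SVP in the gas phase that comes to 10.5 kcal/mol. The minima on both sides are separated by a reaction energy of 0.6 kcal/mol between the reactant and the product, each at its lowest located minimum, in electronic energy at M06-2X/6-311+G(d,p)//B3LYP-D3(BJ)/def2-SVP in the gas phase. Set against B3LYP-D3(BJ)/def2-SVP, M06-2X/6-311+G(d,p)//B3LYP-D3(BJ)/def2-SVP raises the barrier, counted from the reactant at its lowest located minimum, by 2.3 kcal/mol, both in electronic energy in the gas phase.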